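`C[C:7](C)=[O+:3][O-:2].FC(F)(F)c1cccc(C[OH:4])c1>>C[C:7](C)([O:3][OH:2])[O:4]Cc1cccc(C(F)(F)F)c1`

`C[C:7](C)=[O+:3][O-:2].C1COC(C[OH:4])O1>>C[C:7](C)([O:3][OH:2])[O:4]CC1OCCO1`

Taken from left to right as drawn, the one reaction is an addition of the O-H bond of a single water or alcohol molecule across a carbonyl oxide, computed in the gas phase and so is the other.

One group separates the two reactions: the methylene carbon of the alcohol bears a benzene ring in the 3-(trifluoromethyl)phenyl member, with the trifluoromethyl group meta to that methylene carbon, and a five-membered ring with two oxygen atoms in the 1,3-dioxolan-2-yl member, attached through the ring carbon that lies between those two oxygen atoms. On the left-hand side of each member stand two separate molecules. One is the carbonyl oxide, the same in both members: C7 carries two methyl groups and a double bond to O3, O3 bears a formal positive charge, and O2, bound to O3, bears a formal negative charge. The other is the alcohol, in which O4 holds H4 and the methylene carbon. On the right-hand side stands a single neutral molecule, in which C7 carries both O3 and O4, and the oxygen chain from C7 through O3 to O2 ends in H4. In both members, C7-O4 and O2-H4 are new bonds, O4-H4 is lost, and C7-O3 drops to a single bond. The changed group touches no atom whose bonds change. On the left-hand side it stands on the methylene carbon, one atom away from O4. On the right-hand side it holds that same place, and O4 links the methylene carbon to C7.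

Right-hand side less left-hand side, taken between the separate, relaxed molecules of the two sides: that is either member's reaction energy; the four numbers rest on the structures optimised at B3LYP-D3(BJ)/def2-SVP; the reaction energies compared are electronic ones, for the gas phase; reaction energies are ranked with their signs, the more negative being the lower, and not ranked at 1.0 kcal/mol or less apart.

At B3LYP/def2-SVP, -36.7 kcal/mol is computed as the reaction energy of the 3-(trifluoromethyl)phenyl member, -41.5 kcal/mol as that of the 1,3-dioxolan-2-yl member: the 1,3-dioxolan-2-yl member is lower in reaction energy by 4.8 kcal/mol.

At B3LYP-D3(BJ)/def2-SVP the 3-(trifluoromethyl)phenyl member shows a reaction energy of -43.9 kcal/mol, the 1,3-dioxolan-2-yl member one of -47.7 kcal/mol; the 1,3-dioxolan-2-yl member's reaction energy is the lower of the two, by 3.8 kcal/mol.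

The 1,3-dioxolan-2-yl member's reaction energy less the 3-(trifluoromethyl)phenyl member's equals the energy of an exchange on paper, in which the 1,3-dioxolan-2-yl member's reaction runs forwards and the 3-(trifluoromethyl)phenyl member's backwards.

On going from B3LYP/def2-SVP to B3LYP-D3(BJ)/def2-SVP the reaction energy of the 3-(trifluoromethyl)phenyl member shifts by -7.2 kcal/mol, the one of the 1,3-dioxolan-2-yl member by -6.2 kcal/mol; the difference was -4.8 kcal/mol and becomes -3.8 kcal/mol: a change of 1.0 kcal/mol.

From 95 reactions of this class 132 pairs were formed and counted: by size, reaction energies shift by 4.5 kcal/mol in the median and differences change by 0.8 kcal/mol; eight in ten differences change by no more than 2.0 kcal/mol; a lower member is named at B3LYP/def2-SVP in 95 pairs; at B3LYP-D3(BJ)/def2-SVP that member stays lower in 77, gives way in 1, and the call is too close in 17; this pair is part of that count.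

Looking ahead to the next pair of this class, no correction is applied: the difference at B3LYP/def2-SVP is taken over at B3LYP-D3(BJ)/def2-SVP, and eight times out of ten that misses by 2.0 kcal/mol or less; the ranking is kept in 77 of 95 ranked pairs; single reaction energies are shifted at least twice as much, 4.5 kcal/mol against 0.8 kcal/mol in the median; the 2.0 kcal/mol reflects how the differences scatter, not how accurate either level is.

The rule, applied to this pair, misses by 1.0 kcal/mol, within the 2.0 kcal/mol allowed; the 1,3-dioxolan-2-yl member stays the lower member, at B3LYP/def2-SVP and at B3LYP-D3(BJ)/def2-SVP.

How often such an estimate holds was counted on some computed cases of the class; for further cases it may hold less often.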